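Notes to self on the ring closure of `C/[CH:9]=[C:8](C)\[C:1](O)=[C:4](/N)O` to `C[CH:9]1[C:4](N)(O)[C:1](O)=[C:8]1C`.

The atoms that matter make a ring of four: C9, C8, C1 and C4. In the reactant they are an open chain. C9 is the end carbon with a hydrogen and a methyl group, and it is drawn with a double bond to C8. C8 carries its own methyl group and is joined by a single bond to C1. C1 bears a hydroxyl group and is drawn with a double bond to C4, the other end, which holds both an amino group and a hydroxyl group. So the chain is a butadiene skeleton with its two ends at C9 and C4.

Reading the product against this: C4-C9 forms, and that is the bond that makes the chain a cyclobutene. C1-C4 drops to a single bond. C8-C9 drops to a single bond. C1-C8 rises to a double bond. All substituents stay where they were, and C4 ends up with four single bonds.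

Questions to carry along the path. Where in the course of these changes does the transition state lie? How long is C4-C9 near the top, and what is its bond order there? How high is the top? How much of the height is still there when the new bond is close to its final length? Is there any stop on the way?

Conventions, so I do not mix things up later: bond orders are Wiberg bond orders in the IAO basis and charges are IAO charges. For the energies, the level is B3LYP-D3(BJ)/def2-SVP in the gas phase and the energies are given in electronic energy, unless something else is named; a barrier is counted from the minimum at the reactant end of the path.

On the matter of a stop, the path runs in one stage.

Now walk it from the reactant end. The thing to watch is the gap between the two chain ends, C4 and C9. The calculation gives that at 49% of the stretch of the path in which the bonds change the electronic energy at B3LYP-D3(BJ)/def2-SVP in the gas phase is 43.4 kcal/mol above the minimum at the reactant end of the path, with C4-C9 at 2.32 Å (bond order 0.37).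

Next, the saddle point itself. According to the calculation, the transition state lies at 53% of the stretch of the path in which the bonds change. Judged by how far the bond changes have come, the transition state is central. For the new bond on its own, C4-C9 reaches half of its change at 58% of the stretch of the path in which the bonds change.

The height of the top is the next question. The calculation gives a 43.6 kcal/mol barrier in electronic energy above the minimum at the reactant end of the path at B3LYP-D3(BJ)/def2-SVP in the gas phase. On the same geometries the second method gives a 45.6 kcal/mol barrier in electronic energy above the minimum at the reactant end of the path at ωB97M-V/def2-TZVP//B3LYP-D3(BJ)/def2-SVP in the gas phase.

Then the product side. What to look at here is the same pair of atoms, now members of the closed four-ring, and the energy that remains at that place. Close to the end of the bond changes, the calculation gives that at 97% of the stretch of the path in which the bonds change the electronic energy at B3LYP-D3(BJ)/def2-SVP in the gas phase is 25.9 kcal/mol above the minimum at the reactant end of the path, with C4-C9 at 1.71 Å (bond order 0.83).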